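The hydrogen member is `C[C:2]1(C)[CH:8]=[CH:5][CH:7]=[CH:3][S:1]1>>C[C:2](C)=[CH:8]/[CH:5]=[CH:7]\[CH:3]=[S:1]`, and the 3-nitrophenyl member is `C[C:2]1(C)[S:1][CH:3]=[CH:7][CH:5]=[C:8]1c1cccc([N+](=O)[O-])c1>>C[C:2](C)=[C:8](c1cccc([N+](=O)[O-])c1)/[CH:5]=[CH:7]\[CH:3]=[S:1]`.

The pair shown is made of two reactions of a single class: from left to right as drawn, a six-electron ring opening of a 2H-thiopyran, in which the bond from sulfur to the saturated ring carbon breaks, to an open-chain thiocarbonyl compound with a cis middle double bond each time.

In the hydrogen member and the 3-nitrophenyl member alike, the bonds that change lie among the same six atoms, and C2 bears two methyl groups on each side. The left-hand side of each reaction is a six-membered ring: sulfur S1 is bonded to C2 and to C3, and the ring runs from C2 through C8, C5 and C7 to C3, with double bonds at C8-C5 and C7-C3. The right-hand side of each reaction is an open chain of these six atoms, with S1 at one end and C2 at the other. The single bond S1-C2 of the ring is gone. The right-hand side has three double bonds that the left-hand side lacks: S1-C3 at the thiocarbonyl end, C5-C7 in the middle, and C2-C8 at the end with the two methyl groups. The ring's double bonds C8-C5 and C7-C3 are single bonds on the right-hand side. The one group that is changed stands on C8. In the hydrogen member C8 carries a hydrogen atom; in the 3-nitrophenyl member it carries a 3-nitrophenyl ring, bonded through a ring carbon. On both sides the group sits on an atom whose bonds change: C8 has a double bond to C5 and a single bond to C2 on the left-hand side, a single bond to C5 and a double bond to C2 on the right-hand side. The nitro group lies further off, on the phenyl ring.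

For both members the reaction energy is taken between the reactant and the product, each at its lowest located minimum, right-hand side less left-hand side; the four numbers rest on the structures optimised at B3LYP-D3(BJ)/def2-SVP, on which the harmonic frequencies are computed at the same level; the reaction energies compared come from the single level B3LYP-D3(BJ)/def2-SVP, for the gas phase; which member has the lower, that is the more negative, reaction energy is said only for differences above 1.0 kcal/mol; free energy is meant at 298.15 K, with each molecule as an ideal gas at 1 atm.

For the reaction energy in electronic energy the calculation returns 10.9 kcal/mol for the hydrogen member and 16.2 kcal/mol for the 3-nitrophenyl member; the two differ by 5.3 kcal/mol, with the hydrogen member the lower.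

In free energy, 7.8 kcal/mol is computed as the reaction energy of the hydrogen member, 13.3 kcal/mol as that of the 3-nitrophenyl member; the difference comes to 5.5 kcal/mol, and the lower value belongs to the hydrogen member.

The difference, the 3-nitrophenyl member's reaction energy less the hydrogen member's, is what a formal exchange would cost or give: the 3-nitrophenyl member's reaction forwards together with the hydrogen member's backwards.

From electronic energy to free energy, -3.1 kcal/mol is the shift of the hydrogen member's reaction energy and -2.9 kcal/mol that of the 3-nitrophenyl member's; the difference reads +5.3 kcal/mol in electronic energy and +5.5 kcal/mol in free energy and so changes by 0.2 kcal/mol.

Within the class (222 counted pairs from 205 reactions), this change of the kind of energy shifts a reaction energy by 2.8 kcal/mol and the difference within a pair by 0.3 kcal/mol, median sizes; in eight pairs out of ten the difference changes by at most 0.6 kcal/mol; of 181 pairs with a lower member in electronic energy, that member is still the lower in free energy in 171, the other one in none, and the call is too close in 10; this pair was itself counted.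

On a further pair from this class, no correction is applied: the difference in electronic energy is taken over in free energy, and eight times out of ten that misses by 0.6 kcal/mol or less; the ranking is kept in 171 of 181 ranked pairs; for a single reaction energy the median shift is 2.8 kcal/mol, two times the difference's 0.3 kcal/mol or more; the counts compare one setting with the other and give no verdict on the harmonic treatment.

Held against that rule, this pair's difference changes by 0.2 kcal/mol, within the rule's 0.6 kcal/mol; and the hydrogen member keeps the lower reaction energy from electronic energy to free energy.

How often such an estimate holds was counted on some computed cases of the class; for further cases it may hold less often.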